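The question is how high the barrier of the step `COC[C:5](=O)[O:1]/[C:8](C)=[N:9]/C>>COC[C:5](=O)[N:9](C)[C:8](C)=[O:1]` stands and what its transition state looks like.

On seeing the structures, the forecaster pictured a single concerted shift of C5 from O1 to N9 through a cycle of O1, C8, N9 and C5. In the drawn reactant O1 links C5 to C8, and C8 carries a double bond to N9. In the drawn product N9 links C5 to C8, and C8 carries a double bond to O1. C5 bears a carbonyl oxygen and the methoxymethyl group on both sides, while C8 and N9 each bear a methyl group. N9-C5 forms and O1-C5 breaks, C8-O1 rises to a double bond, and C8-N9 drops to a single bond. As drawn, from left to right, this step is a Mumm rearrangement.

The forecaster expected C5 to become a tetrahedral-like centre between O1 and N9. C8 should take on carbonyl character toward O1. The forecaster reasoned that such a cycle would force poor orbital alignment. It thought that the methoxymethyl group would make C5 a little more electrophilic and that this would help N9 attack. The methyl groups on C8 and N9 were thought to be innocuous. It concluded that the shift should be thermally accessible but slow without a catalyst.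

The forecaster expected a downhill step, with two carbonyl groups on N9 in the product and a strong carbonyl bond at O1. It reasoned that a downhill shift would tend away from a late transition state, but that the tight cycle would keep both partial bonds stretched. It concluded that the transition state should be central. It expected N9-C5 to be the longer of the two partial bonds, with O1-C5 the shorter.

For the numbers now, unless something else is named, an energy here is a free energy (low modes after Grimme, 1 atm) at ωB97M-V/def2-TZVP on geometries from B3LYP-D3(BJ)/def2-SVP in the gas phase, and a barrier is counted from the reactant at its lowest located minimum. The calculation gives the step a -15.0 kcal/mol reaction energy in free energy (low modes after Grimme, 1 atm) between the separate, relaxed molecules of the two sides at ωB97M-V/def2-TZVP//B3LYP-D3(BJ)/def2-SVP in the gas phase. The step has to clear an 18.2 kcal/mol barrier in free energy (low modes after Grimme, 1 atm) above the reactant at its lowest located minimum at ωB97M-V/def2-TZVP//B3LYP-D3(BJ)/def2-SVP in the gas phase. The blind forecast of 28.0 kcal/mol for the barrier in free energy (low modes after Grimme, 1 atm) above the reactant at its lowest located minimum at ωB97M-V/def2-TZVP//B3LYP-D3(BJ)/def2-SVP in the gas phase came out 9.8 kcal/mol too high.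

For the breaking bond, the path starts at an O1-C5 distance of 1.38 Å at the reactant end of the path, and the transition state has an O1-C5 distance of 1.68 Å at the transition state. The forecast of 1.85 Å for O1-C5 came out 0.17 Å too long. For the forming bond, the path ends at an N9-C5 distance of 1.42 Å at the product end of the path, and the optimised transition state has an N9-C5 distance of 1.86 Å at the transition state. The forecast of 1.95 Å for N9-C5 came out 0.09 Å too long, which counts as a hit.

For bonding and charge, charges are IAO charges and bond orders are Wiberg bond orders in the IAO basis, at B3LYP-D3(BJ)/def2-SVP. The saddle point carries N9-C5 with a bond order of 0.44 at the transition state and O1-C5 with a bond order of 0.56. Around C8 it carries C8-O1 with a bond order of 1.24 and C8-N9 with a bond order of 1.59. Among the charges, the reactant end has O1 with a charge of -0.33 e at the reactant end of the path, and the transition state has O1 with a charge of -0.42 e at the transition state. For the nitrogen, the reactant end has N9 with a charge of -0.32 e at the reactant end of the path, and the transition state has N9 with a charge of -0.25 e at the transition state. The acyl carbon shows C5 with a charge of 0.50 e at the reactant end of the path and then C5 with a charge of 0.48 e at the transition state.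

How far have the bonds come at this point? N9-C5 stands at 40% of its change in bond order, and O1-C5 stands at 44% of its change in bond order. The two forming and breaking bonds have made 42% of their change in bond order on average. At the transition state, O1-C5 and N9-C5 are about equally far along, with a synchronicity of 0.95 at the transition state. The blind forecast that the transition state would be central holds: the saddle point is central.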